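`COC[C:8](=[CH2:3])[CH2:1][O:5][C:9](SC)=[S:4]>>COC[C:8]([CH2:3][S:4][C:9](SC)=[O:5])=[CH2:1]`

`CS[C:9]([O:5][CH2:1][C:8](c1ccncc1)=[CH2:3])=[S:4]>>CS[C:9](=[O:5])[S:4][CH2:3][C:8](c1ccncc1)=[CH2:1]`

One class holds both reactions shown: taken from left to right as drawn, either one is a [3,3] rearrangement of an O-allylic thiono compound to the S-allylic thiolo compound, drawn as one step.

The same six labelled atoms carry the change in both reactions: C1, C8 and C3 make up the allylic carbon chain, and O5, C9 and S4 the thiono unit. On the left-hand side of the methoxymethyl member and of the 4-pyridyl member alike, the methylene C1 is bonded to O5, O5 is bonded to C9, C9 is double-bonded to S4 and bears a methylsulfanyl group, and C8 is double-bonded to the methylene C3. On the right-hand side, S4 is bonded to C3, and C9 is double-bonded to O5. The S4-C3 bond is new, and the O5-C1 bond is lost. C9-O5 and C1-C8 each rise to a double bond. S4-C9 and C8-C3 each drop to a single bond. The one changed group stands on C8, the carbon joining C1 and C3, on both sides of each reaction, and C8 is an atom whose bonds change. In the methoxymethyl member, C8 bears a methylene carbon that carries the methoxy oxygen, which lies further off. In the 4-pyridyl member, C8 bears a carbon of a pyridine ring, and the ring nitrogen, opposite that carbon, lies further off.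

Structures are not part of the comparison: reactants and products are those optimised at B3LYP-D3(BJ)/def2-SVP for both levels; both reaction energies are defined alike: the difference between the reactant and the product, each at its lowest located minimum, with the left-hand side subtracted; a difference of 1.0 kcal/mol or less is too close to call; above that, the lower reaction energy is the more negative or less positive one; what is compared throughout is the electronic reaction energy in the gas phase.

Taken at B3LYP/def2-SVP, the reaction energy is -14.9 kcal/mol in the methoxymethyl member's case and -9.9 kcal/mol in the 4-pyridyl member's; the methoxymethyl member's reaction energy is the lower of the two, by 5.0 kcal/mol.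

At B3LYP-D3(BJ)/def2-SVP, -12.9 kcal/mol is computed as the reaction energy of the methoxymethyl member, -13.0 kcal/mol as that of the 4-pyridyl member; neither is named as the lower, since 0.1 kcal/mol is too close to call.

The difference, the 4-pyridyl member's reaction energy less the methoxymethyl member's, is what a formal exchange would cost or give: the 4-pyridyl member's reaction forwards together with the methoxymethyl member's backwards.

The step from B3LYP/def2-SVP to B3LYP-D3(BJ)/def2-SVP changes the reaction energy of the methoxymethyl member by +2.0 kcal/mol and that of the 4-pyridyl member by -3.1 kcal/mol: the difference goes from +5.0 kcal/mol to -0.1 kcal/mol, a change of 5.1 kcal/mol.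

In this class, where 155 pairs of 135 reactions are counted, signs aside, the median is 1.0 kcal/mol for a reaction energy's shift and 1.2 kcal/mol for a difference's change, and 1.9 kcal/mol bounds the change in eight pairs out of ten; ranking is possible at B3LYP/def2-SVP for 84 pairs: at B3LYP-D3(BJ)/def2-SVP the ranking comes out the same in 48, opposite in 3, too close to call in 33; this pair is one of the pairs counted for the class.

On a further pair from this class, the difference at B3LYP-D3(BJ)/def2-SVP can be put equal to the one at B3LYP/def2-SVP, a rule that is off by 1.9 kcal/mol or less eight times out of ten; in 48 of the 84 ranked pairs the lower member stays the same; in this class one reaction energy alone shifts no more than a difference changes: 1.0 kcal/mol against 1.2 kcal/mol in the median; the counts compare one setting with the other and give no verdict on either level.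

In this pair the difference changes by 5.1 kcal/mol, outside the rule's 1.9 kcal/mol; and a ranking is possible at B3LYP/def2-SVP (the methoxymethyl member lower) but not at B3LYP-D3(BJ)/def2-SVP.

How often such an estimate holds was counted on some computed cases of the class; for further cases it may hold less often.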